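`[H]/N=[CH:5]\[C:9](=C)[CH:3](N)[OH:6]`

Two bonds have to break, C9-C5 and C3-O6, and one has to form, C5-O6; the drawn structures also show that C3-C9 rises to a double bond. The reactant `[H]/N=[CH:5]\[C:9](=C)[CH:3](N)[OH:6]` carries three groups on C9: the imine carbon C5, a terminal methylene group and the carbon C3, which itself bears an amino group and the hydroxyl oxygen O6. In the step `[H]/N=[CH:5]\[C:9](=C)[CH:3](N)[OH:6]>>C=[C:9]=[CH:3]N.[H]/N=[CH:5]\[OH:6]` the hydroxyl group passes from C3 to C5 while C5 leaves C9. What remains of the carbon chain is the aminoallene `C=[C:9]=[CH:3]N`, in which C9 holds two double bonds, and the imine carbon departs with its new oxygen as `[H]/N=[CH:5]\[OH:6]`. The atoms C5, C9, C3 and O6 are joined in a chain in the reactant, so the new bond between the two ends of that chain closes a cycle, and at the saddle point the reacting atoms form a ring of four atoms.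

The structures leave the energies open. How high is the barrier of this exchange? By how much does that number move when the energy is evaluated at another level? The saddle point and the minima on both sides of it were optimised at B3LYP-D3(BJ)/def2-SVP, and every other level enters as a single point on those geometries. For the energies, barriers are counted from the minimum at the reactant end of the path; unless something else is named they are given in electronic energy, in the gas phase, at B3LYP-D3(BJ)/def2-SVP. The calculation gives a 61.3 kcal/mol barrier in electronic energy above the minimum at the reactant end of the path at B3LYP-D3(BJ)/def2-SVP in the gas phase. For the energy change between the two ends of the path it gives a reaction energy in electronic energy between the minima at the two ends of the path at B3LYP-D3(BJ)/def2-SVP in the gas phase that comes to 15.4 kcal/mol.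

The nearest level by name differs only in the dispersion term. There the calculation gives a 61.1 kcal/mol barrier in electronic energy above the minimum at the reactant end of the path at B3LYP/def2-SVP//B3LYP-D3(BJ)/def2-SVP in the gas phase, and beside it stands a reaction energy in electronic energy between the minima at the two ends of the path at B3LYP/def2-SVP//B3LYP-D3(BJ)/def2-SVP in the gas phase that comes to 14.5 kcal/mol. As for the term itself, at B3LYP-D3(BJ)/def2-SVP, in electronic energy, the D3(BJ) dispersion term moves the barrier, counted from the minimum at the reactant end of the path, by 0.1 kcal/mol, which counts as about the same.

The third level differs in both parts of its name. Here the calculation gives a 65.1 kcal/mol barrier in electronic energy above the minimum at the reactant end of the path at ωB97M-V/def2-TZVP//B3LYP-D3(BJ)/def2-SVP in the gas phase. The products' end of the path is described by a reaction energy in electronic energy between the minima at the two ends of the path at ωB97M-V/def2-TZVP//B3LYP-D3(BJ)/def2-SVP in the gas phase that comes to 19.3 kcal/mol. Set against the geometry's own level, going from B3LYP-D3(BJ)/def2-SVP to ωB97M-V/def2-TZVP//B3LYP-D3(BJ)/def2-SVP, in electronic energy in the gas phase, raises the barrier, counted from the minimum at the reactant end of the path, by 3.8 kcal/mol.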